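At the reactant end of the path the molecule is an open chain with no ring. The step to follow is `F/[CH:1]=[CH:6]/COC/[CH:7]=[CH:3]/[C:4](Cl)=[CH2:5]>>F[C@H:1]1[CH2:5][C:4](Cl)=[CH:3][C@H:7]2COC[C@@H:6]21`. As drawn, from left to right, this step is an intramolecular Diels-Alder reaction. Read from the fluorine, C1 carries the fluorine and is double-bonded to C6. C6 is attached to a methylene group, which leads to the ether oxygen and on through a second methylene group to C7. C7 is double-bonded to C3, C3 is singly bonded to C4, and C4 carries the chlorine and is double-bonded to the terminal methylene carbon C5.

Two bonds form. C5-C1 is a new bond joining the two carbon ends of the chain, and C7-C6 is a new bond across the ether tether. C1-C6 drops to a single bond, C3-C7 drops to a single bond, C5-C4 drops to a single bond, and C4-C3 rises to a double bond. In the drawn product C1, C5, C4, C3, C7 and C6 make a six-membered ring, with the chlorine on C4 and the fluorine on C1. C6, C7, the two methylene carbons and the oxygen make a five-membered ring, and the two rings share C7-C6. What these bonds do along the path, and at what energy, is left to the calculation.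

What follows is electronic energy at B3LYP-D3(BJ)/def2-SVP in the gas phase, with each barrier counted from the minimum at the reactant end of the path, wherever nothing else is named. Bond orders are Wiberg bond orders in the IAO basis and charges are IAO charges. The pairs to look at are C5 with C1 and C7 with C6: once 4% of the stretch of the path in which the bonds change lies behind, the electronic energy at B3LYP-D3(BJ)/def2-SVP in the gas phase has come to 14.5 kcal/mol above the minimum at the reactant end of the path; C5-C1 measures 2.76 Å (bond order 0.05), C7-C6 measures 2.57 Å (0.06).

Where does the transition state lie? The transition state comes at 44% of the stretch of the path in which the bonds change. Judged by how far the bond changes have come at the transition state, 34% on average (under 40% early, over 60% late), the transition state is early; the per cent of the stretch says where it lies on the way, which is another measure. How high is the barrier? The computed climb to the saddle point is a 23.9 kcal/mol barrier in electronic energy above the minimum at the reactant end of the path at B3LYP-D3(BJ)/def2-SVP in the gas phase. Beside it stands a 29.1 kcal/mol barrier in electronic energy above the minimum at the reactant end of the path at ωB97M-V/def2-TZVP//B3LYP-D3(BJ)/def2-SVP in the gas phase.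

Which of the two new bonds, C5-C1 or C7-C6, has come further at the transition state? C7-C6 and C5-C1 are about equally far along at the transition state. At the transition state the ring fusion at C7-C6 is trans. Do these two bonds change together along the path, or one after the other? Along the path C5-C1 and C7-C6 change together. The path has a single stage.

Look again at C5 with C1 and C7 with C6: once 73% of the stretch of the path in which the bonds change lies behind, the electronic energy at B3LYP-D3(BJ)/def2-SVP in the gas phase has come to 7.6 kcal/mol above the minimum at the reactant end of the path; C5-C1 measures 1.97 Å (bond order 0.76), C7-C6 measures 1.90 Å (0.74).

From the point at 73% of that stretch the energy has 46.1 kcal/mol yet to fall to the minimum at the product end of the path. The calculation gives a reaction energy that comes to -38.5 kcal/mol in electronic energy between the minima at the two ends of the path at B3LYP-D3(BJ)/def2-SVP in the gas phase.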